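You start with the groups on the reacting atoms, and the drawing gives them to you: `CC(=O)[CH:5]=[N+:4]=[N-:7].C[C:1](C1CC1)=[S:6]>>CC(=O)[C@H:5]1[N:4]=[N:7][C@:1](C)(C2CC2)[S:6]1`. As drawn, from left to right, this step is a 1,3-dipolar cycloaddition of a diazo compound to a thiocarbonyl group. What sits on C5? In the diazo molecule, C5 bears one hydrogen and an acetyl group and is joined to N4, with N7 at the end of the chain; N4 carries the positive formal charge and N7 the negative one. What about the other molecule? Its carbon C1 bears a methyl group and a cyclopropyl group and is double-bonded to S6. Which bonds are new? You need two: C5-S6 forms, and N7-C1 forms. Which drawn bonds change their order? C5-N4 drops to a single bond, and S6-C1 drops to a single bond. What do you get? The product is a five-membered ring of C5, N4, N7, C1 and S6, and neither nitrogen carries a formal charge. As drawn, C5 and C1 are both stereocentres in it. Barriers are told in electronic energy, at B3LYP-D3(BJ)/def2-SVP; the structures are the gas-phase ones throughout, and a solvent model is laid on them in single-point calculations; barriers are heights above the separated molecules. The barrier of this step is 8.0 kcal/mol in the gas phase, 10.5 kcal/mol in a conductor-like polarizable continuum model of acetonitrile, a shift of +2.5 kcal/mol with the change of medium. Among the steps counted for the class, 46 in all, a median shift of +1.8 kcal/mol is found, and a span of +0.8 kcal/mol to +2.6 kcal/mol for eight of ten; this step belongs to those counted and lies within that span. As for a further step of this class, the class's rule gives that step's barrier in the conductor-like model of acetonitrile as the one in the gas phase plus 1.8 kcal/mol, in most cases within 1.0 kcal/mol (so far does the span reach from its median); no error of a continuum model is in that margin, only the spread of the shift; more than half of the median shift is margin here (1.0 kcal/mol of 1.8 kcal/mol): the direction carries to a further step, the size much less so. This step's barrier by the rule is 8.0 kcal/mol plus 1.8 kcal/mol, which is 9.8 kcal/mol; the calculation in the conductor-like model of acetonitrile gives 10.5 kcal/mol, and that leaves 0.7 kcal/mol, inside the margin; without the 1.8 kcal/mol of the rule the gap is 2.5 kcal/mol.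

How often such an estimate holds was counted on some computed cases of the class; for further cases it may hold less often.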